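`[RhH2+:4]<-1<-2(<-[CH2:6]=[CH:7]1Cc1c(oc([n:1]1)-c1ccc(F)cc1)-c1ccsc1)(<-[P:2](CCC[P:8]2(C)C)(C)C)<-[OH:5]C`

The oxazole ring stays the same on both sides of this step. Its fluorophenyl group sits on the carbon between the ring oxygen and N1. Its thienyl group sits on the carbon next to the ring oxygen. A methylene group joins the remaining ring carbon to C7. Now I look at the whole step.

`[RhH2+:4]<-1<-2(<-[CH2:6]=[CH:7]1Cc1c(oc([n:1]1)-c1ccc(F)cc1)-c1ccsc1)(<-[P:2](CCC[P:8]2(C)C)(C)C)<-[OH:5]C>>[RhH+:4]<-1([C@@H:7](Cc2c(oc(-c3ccc(F)cc3)[n:1]2)-c2ccsc2)[CH3:6])(<-[P:2](C)(CCC[P:8]1(C)C)C)<-[OH:5]C`

What happens here is a hydride shift from a cationic rhodium dihydride to the end carbon of a bound alkene. I want a single source for every number I use. The origin of both geometries and energies is OrbMol v2 (a neural network potential). I start with the metal. The ligands of Rh4 at the start include bis(dimethylphosphino)propane and methanol. I also see H4 on Rh4, another hydrogen on the same metal, and the alkene C6-C7 held side-on. H5 sits on the methanol oxygen, and N1 belongs to the oxazole ring.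

Which atoms move? C6-H4 forms, and Rh4-H4 and Rh4-C6 pass into an agostic contact. In the end drawing, C7 has become an alkyl carbon on Rh4, and C6 has become a methyl group. The hydrogen without a label stays on the metal.

The drawing leaves me some questions. Does the alkene have to turn before H4 can reach C6? The alkene starts lined up with the bond from Rh4 to H4, so no turn is in the barrier. Is the end drawing complete? At the end H4 and C6 are held by Rh4 in an agostic contact, which the drawing does not show. What charge do I carry through the step? The complex is a cation with one charge, taken without a counterion. Does the methanol reach across to the oxazole ring? The distance H5···N1 is 1.8 Å in the first minimum, 1.8 Å at the transition state and 1.7 Å in the second minimum.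

Now I follow the shape through the three points, starting with the atoms around H4. Rh4-H4 is 1.58 Å in the first minimum, 1.63 Å in the transition structure and 1.86 Å in the second minimum. Rh4-C6 is 2.28 Å in the first minimum, 2.24 Å at the saddle point and 2.34 Å in the second minimum. How far has H4 gone onto C6? C6-H4 is 1.18 Å in the second minimum. No length is given for C6-H4 in the transition state, where the method is less certain. Next I check the old alkene. At the saddle point C7-C6 reads 1.42 Å; it is 1.37 Å in the first minimum and 1.49 Å in the second minimum. Rh4-C7 is 2.17 Å at the transition state and 2.08 Å in the second minimum. The phosphorus atoms remain for me to read. At the saddle point Rh4-P2 reads 2.32 Å; it is 2.37 Å in the first minimum and 2.22 Å in the second minimum. At the transition state Rh4-P8 reads 2.31 Å; it is 2.26 Å in the first minimum and 2.36 Å in the second minimum.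

I turn to the energies and their origin. OrbMol v2 approximates ωB97M-V/def2-TZVPD; a small network taught at this level on like steps corrected the electronic energies. What stays outside these figures? The electronic energies hold no zero-point energy, while a hydrogen moves in this step. Gas-phase electronic energy is meant, counted from the starting minimum. For this hydrogen shift I read off a 4.8 kcal/mol barrier. One initial conformer underlies the barrier. Which side of the step ends up on top? The end minus the start is -0.6 kcal/mol, too little to call one the lower. What about other arrangements around Rh4? Forms with the ligands rearranged were not computed.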